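The forecaster could see the two drawn structures, the list of bonds that change, and the fact that the reacting atoms close a ring of four; it could see no energy, no distance and no bond order. The reactant is `[H]/N=C(N)/C(N)=N/N`, written with labels as `[H]/[N:1]=[C:8](/[C:2](N)=[N:6]/N)[NH2:4]`, and the product is `[NH:1]=[C:8]=[C:2](N)[N:6](N)[NH2:4]`. Read off the drawings, the amino nitrogen N4 sits on the imine carbon C8 in the reactant and on the hydrazone nitrogen N6 in the product. The bond N4-N6 forms and the bond C8-N4 breaks. C8 and N6 are both joined to C2, so the ring at the saddle point is made up of C8, C2, N6 and N4. In the product, C8 keeps only two neighbours, N1 and C2, while N6 carries two amino groups besides C2.

From these drawings alone the forecaster reasoned toward a barrier. It reasoned that the product should lie above the reactant in energy, since neighbouring nitrogen lone pairs would repel one another at N6 and a cumulated carbon would replace a conjugated chain. The forecaster judged that a shift through four centres should also be disfavoured by symmetry, so that the barrier should exceed those of ordinary tautomerizations. The forecaster concluded from the energy gap that the transition state would be late. It therefore expected the bond from C8 to N4 to be considerably stretched at the saddle point, and it expected the new bond between the two nitrogens to be fairly short already.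

The geometry is the place to start the comparison. In the reactant minimum the calculation gives C8-N4 measuring 1.37 Å at the reactant end of the path. The saddle point itself shows C8-N4 measuring 1.55 Å at the transition state. On this distance, the forecast of 2.05 Å for C8-N4 came out 0.50 Å too long. For the other bond the calculation gives N4-N6 measuring 1.68 Å, to be set beside N4-N6 measuring 1.40 Å at the product end of the path. On this distance, the blind forecast of 1.75 Å for N4-N6 at the transition state came out 0.07 Å too long, which counts as a hit.

Distances alone do not tell how much bonding each contact carries, and for that question a convention has to be fixed: bond orders are Wiberg bond orders in the IAO basis and charges are IAO charges, at B3LYP-D3(BJ)/def2-SVP. The saddle point has an N4-N6 bond order of 0.74 at the transition state and a C8-N4 bond order of 0.79. The backbone of the ring takes part as well, with a C2-C8 bond order of 1.35 (next to a C8-N1 bond order of 1.68 outside the ring) and a C2-N6 bond order of 0.91. Expressed as progress, N4-N6 has made 71% of its change in bond order, whereas C8-N4 has made 34% of its change in bond order. In the calculation, at the transition state, N4-N6 is further along than C8-N4, and the analysis assigns a synchronicity of 0.65 at the transition state. As for the course of the reaction, the path runs in one stage. Averaged over both bonds, the two forming and breaking bonds have made 53% of their change in bond order on average at the transition state. On the position of the saddle point, the blind forecast that the transition state would be late does not hold: the saddle point is central.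

The migrating nitrogen and its two partners can also be followed through their charges. The calculation gives N4 with a charge of -0.49 e at the reactant end of the path and N4 with a charge of -0.26 e at the transition state. The receiving nitrogen appears as N6 with a charge of -0.27 e at the reactant end of the path and as N6 with a charge of -0.07 e at the transition state. The carbon that is left appears as C8 with a charge of 0.25 e at the reactant end of the path and as C8 with a charge of 0.18 e at the transition state.

What remains is the energy, and here too a convention comes before the numbers: the level is ωB97M-V/def2-TZVP//B3LYP-D3(BJ)/def2-SVP in the gas phase and the energies are given in electronic energy, unless something else is named; a barrier is counted from the minimum at the reactant end of the path. Between the two minima the calculation gives a 69.7 kcal/mol reaction energy in electronic energy between the minima at the two ends of the path at ωB97M-V/def2-TZVP//B3LYP-D3(BJ)/def2-SVP in the gas phase. The height of the saddle point was evaluated with three functionals on one set of structures. One of them gives a barrier of 101.3 kcal/mol in electronic energy above the minimum at the reactant end of the path at B3LYP-D3(BJ)/def2-SVP in the gas phase. Another gives a barrier of 102.1 kcal/mol in electronic energy above the minimum at the reactant end of the path at M06-2X/def2-TZVP//B3LYP-D3(BJ)/def2-SVP in the gas phase. The third gives a barrier of 100.5 kcal/mol in electronic energy above the minimum at the reactant end of the path at ωB97M-V/def2-TZVP//B3LYP-D3(BJ)/def2-SVP in the gas phase. On the barrier, the blind forecast of 55.0 kcal/mol for the barrier in electronic energy above the minimum at the reactant end of the path at ωB97M-V/def2-TZVP//B3LYP-D3(BJ)/def2-SVP in the gas phase came out 45.5 kcal/mol too low.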